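Which bonds have to be made and broken in this step? You read them off the labels: `CS[C:4](=[S:5])[O:9][C@@H:8](CCc1ccco1)[CH3:1]>>CS[C:4]([SH:5])=[O:9].c1coc(CC[CH:8]=[CH2:1])c1`. As drawn, from left to right, this step is a Chugaev elimination. One bond is new on the product side, H1-S5, and two are gone, H1-C1 and C8-O9.

What are you looking at on the left? It is a single molecule, built around C4. That carbon bears a methylthio group, a double bond to S5 and a single bond to O9. O9 is joined to C8, a stereocentre as drawn. C8 carries one hydrogen, the methyl carbon C1 and a two-carbon chain that ends on a furan ring.

Where does H1 start? It is one of the three hydrogens on C1, and it passes to S5.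

And what stands on the right? There are two molecules. One is built around C4: O9-C4 rises to a double bond, C4-S5 drops to a single bond, and S5 now bears the former H1 as a thiol. The other is an alkene: C1-C8 rises to a double bond, C1 is a methylene end, and C8 bears the chain to the furan ring.

A reaction energy is the difference between the separate, relaxed molecules of the two sides; the comparison is of electronic energies in the gas phase; both levels are run on one set of geometries, from B3LYP-D3(BJ)/def2-SVP. For this step the calculation gives a reaction energy of 17.4 kcal/mol at M06-2X/def2-TZVP and of 16.7 kcal/mol at ωB97M-V/def2-TZVP; the shift is -0.7 kcal/mol. In this class, with 224 steps counted, the same change of level shifts the reaction energy by -0.8 kcal/mol in the median, by -1.3 kcal/mol to -0.3 kcal/mol in eight of ten; among those counted, this step lies inside that span. With a further step of this class in hand, its reaction energy at M06-2X/def2-TZVP less 0.8 kcal/mol stands for the one at ωB97M-V/def2-TZVP, give or take 0.5 kcal/mol, that span's farthest reach from its median; the margin is on the shift between the two levels alone, not on how accurate either level is; the margin, 0.5 kcal/mol, is more than half of the median's 0.8 kcal/mol: the rule tells which way the reaction energy shifts rather than by how much. Applied to this step, the rule turns 17.4 kcal/mol into 16.6 kcal/mol (less 0.8 kcal/mol), against 16.7 kcal/mol at ωB97M-V/def2-TZVP; the difference, 0.1 kcal/mol, is inside the margin; if the 0.8 kcal/mol is left out, the gap comes to 0.7 kcal/mol.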